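Let us begin with what the forecaster can see: two structures on the board, the bonds that change, the level and the medium. What it cannot see is any number from the calculation. We put the step up as it is drawn: `Clc1ccc([N:7]=[N+:1]=[N-:9])cc1.CO[C:2](C)=[CH2:6]>>CO[C@:2]1(C)[N:7](c2ccc(Cl)cc2)[N:1]=[N:9][CH2:6]1`.

The step drawn here, read from left to right, is a 1,3-dipolar cycloaddition of an azide to an alkene.

To fix the names, partner A is `[N-:9]=[N+:1]=[N:7]c1ccc(Cl)cc1`, which bears N1, N7 and N9, and partner B is `[CH2:6]=[C:2](C)OC`, which bears C2 and C6. Now we walk around the structures slowly. N7 carries the para-chlorophenyl ring, N1 stands in the middle of the azide, and N9 is its terminal nitrogen. C2 carries the methoxy group and the methyl group, and C6 is the methylene end of the double bond. Two bonds form, N7-C2 and N9-C6, and the product is a ring of five atoms: C2, N7, N1, N9 and C6.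

The forecaster reasoned that the methoxy group on C2 would push electron density onto C6. That should make C6 the nucleophilic end of partner B and N9 the electrophilic end of partner A. The forecaster thought the chlorophenyl group on N7 would reinforce this polarity. The forecaster concluded that N9-C6 should be the bond most advanced at the transition state. It expected N7-C2 to stay the longer of the two. The forecaster reasoned that N7-C2 could stay long because C2 would be the more substituted carbon. The forecaster argued that the methoxy oxygen would stabilise positive character developing on C2. The forecaster judged that well-matched partners and a stable ring product should ease the barrier counted from the complex. The forecaster concluded that strong exothermicity and a long N7-C2 should put the transition state early on the path.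

Now we turn to the calculation and take the geometry before anything else. The optimised saddle point has a single imaginary frequency of 327i cm-1, and the path has a single stage. We start with the bond at the methylene end, where the calculation has N9-C6 measuring 2.04 Å at the transition state. The forecast of 2.10 Å for N9-C6 turned out 0.06 Å too long, which counts as a hit. Then we cross to the carbon that carries the methoxy group, with N7-C2 measuring 2.31 Å. The forecast of 2.40 Å for N7-C2 turned out 0.09 Å too long, which counts as a hit. For scale, we can write the finished ring beside these, with N9-C6 measuring 1.47 Å at the product end of the path and N7-C2 measuring 1.47 Å.

Lengths are one measure, and we want a second one for the look of this saddle point. By bond order is meant the Wiberg bond order in the IAO basis, by charge the IAO charge, at B3LYP-D3(BJ)/def2-SVP. How far has each new bond come? The two new contacts show an N9-C6 bond order of 0.44 at the transition state and an N7-C2 bond order of 0.21. The bonds inside the partners show a C2-C6 bond order of 1.42, an N7-N1 bond order of 1.37 and an N9-N1 bond order of 2.02. What does the motion over the saddle point look like? N9-C6 makes up 75% of the stretching of the two forming bonds in the imaginary mode, and N7-C2 makes up 25% of the stretching of the two forming bonds in the imaginary mode. Now we put each new bond on a scale from reactant to product. N9-C6 has covered 44% of the way to its product bond order at the transition state, and N7-C2 has covered 23% of the way to its product bond order. Over the pair, the two forming bonds have made 33% of their change in bond order on average. The blind forecast that the transition state would be early holds: the transition state is early.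

Before we leave the saddle point, we ask what has happened to the charge. Partner B has given up 0.22 e of charge at the transition state, and partner A has taken up 0.22 e of charge at the transition state. For the methylene carbon we write down -0.43 e on C6 at the reactant end of the path and -0.35 e on C6 at the transition state.

That leaves the energies, and we need to agree on how to read them. Unless the sentence names something else, read every energy as enthalpy at ωB97M-V/def2-TZVP on geometries from B3LYP-D3(BJ)/def2-SVP in the gas phase and every barrier as measured from the complex of the two partners. The step as a whole comes with a -22.9 kcal/mol reaction energy between the minima at the two ends of the path, in enthalpy at ωB97M-V/def2-TZVP//B3LYP-D3(BJ)/def2-SVP in the gas phase. What does it cost to bring each partner into its shape at the saddle point, and what comes back once they meet? The electronic distortion energy of partner A at B3LYP-D3(BJ)/def2-SVP in the gas phase, 25.3 kcal/mol, is larger than that of partner B, 8.6 kcal/mol. The 25.3 kcal/mol of electronic energy to distort partner A, the 8.6 kcal/mol of electronic energy to distort partner B and the electronic interaction energy of -21.9 kcal/mol between them add up to the barrier of 12.0 kcal/mol in electronic energy above the separated molecules at B3LYP-D3(BJ)/def2-SVP in the gas phase.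

We go back to the complex for the climb itself. The calculation arrives at a barrier that comes to 24.7 kcal/mol above the complex of the two partners, in enthalpy at ωB97M-V/def2-TZVP//B3LYP-D3(BJ)/def2-SVP in the gas phase. The blind forecast of 16.0 kcal/mol for the barrier in enthalpy above the complex of the two partners at ωB97M-V/def2-TZVP//B3LYP-D3(BJ)/def2-SVP in the gas phase turned out 8.7 kcal/mol too low.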